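Take the reaction as drawn and look at which groups sit on the labelled atoms: `CC[C:2](C)=[C:7]=O.CC(C)[CH:5]=[O:4]>>CC[C@:2]1(C)[C:7](=O)[O:4][C@@H:5]1C(C)C`. On the left stands a ketene. C2 carries an ethyl group and a methyl group and is doubly bonded to C7, and C7 is doubly bonded in turn to an oxygen of its own. Next to it stands an aldehyde: C5 carries one hydrogen and an isopropyl group and is doubly bonded to O4. What do you find on the right? One molecule, with every atom of both partners still in it. Now compare the neighbours atom by atom. C2 now has C5 as a neighbour, and O4 now has C7 as a neighbour. So C2-C5 forms and C7-O4 forms: two new bonds, in the same step. C2-C7 drops to a single bond. C5-O4 drops to a single bond.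

What does that build? Walk from C2 to C7, on to O4, on to C5 and back to C2, and you have closed a ring. That ring has four members, three carbons and one oxygen. Which oxygen is which? O4, the aldehyde's oxygen, is the ring oxygen, and the oxygen on C7 stays a carbonyl oxygen outside the ring. Look at the two ring carbons that carry the substituents as well. C2 ends up with four carbon neighbours: the ethyl group, the methyl group, C7 and C5. C5 bears its hydrogen, its isopropyl group, O4 and C2. Both are stereocentres, and the product is drawn with one defined configuration at each.

How high is the saddle point between these structures? Each number in a solvent rests on single points at the gas-phase geometries, in electronic energy at B3LYP-D3(BJ)/def2-SVP, and is set against the gas phase; the barrier is counted from the complex of the two partners; up to 0.5 kcal/mol counts as about the same. For this step the calculation gives a barrier of 26.9 kcal/mol in the gas phase. For acetonitrile, the conductor-like model lowers the barrier by 0.8 kcal/mol; SMD lowers it by 0.9 kcal/mol. For toluene, the conductor-like model lowers the barrier by 0.4 kcal/mol; SMD lowers it by 0.4 kcal/mol: both count as about the same as in the gas phase. In the conductor-like model the barrier comes out about the same in acetonitrile and in toluene: 0.4 kcal/mol apart. By charge is meant the IAO charge. The labelled atoms are C2 and C7 of the ketene and C5 and O4 of the aldehyde; at them C2-C5 and C7-O4 form, and C2-C7 and C5-O4 each drop to a single bond. Signs aside, the labelled atoms bear about as much charge at the transition state as at the reactant end of the path. Of every 100 steps computed alike whose labelled atoms bear about as much charge, signs aside, at the transition state, acetonitrile in the conductor-like model lowers the barrier in 51, leaves it about the same in 33 and raises it in 16: this step is one of the 51 with the lower barrier; in SMD acetonitrile lowers this step's barrier.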